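`CNc1n[nH:3][cH:7][cH:4]1`

The bonds of this step change within a ring of three atoms at the saddle point: N3, C7 and the hydrogen H7 that passes between them. In the reactant `CNc1n[nH:3][cH:7][cH:4]1`, H7 stands on the ring carbon C7, which is bonded on one side to N3, a ring nitrogen that already carries a hydrogen of its own, and on the other side to C4. In the product `CNC1=N[NH2+:3][C-:7]=[CH:4]1`, the former H7 stands on N3. The C7-H7 bond breaks and the N3-H7 bond forms, in the same step, between two atoms that are direct neighbours in the five-membered ring. As drawn, N3 then bears two hydrogens and a positive formal charge, while C7 has no hydrogen left and bears a negative formal charge. The methylamino group on the remaining ring carbon is written the same on both sides of the arrow and takes no part in the list of bonds that change.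

The whole reaction reads `CNc1n[nH:3][cH:7][cH:4]1>>CNC1=N[NH2+:3][C-:7]=[CH:4]1`. The saddle point and the minima on its two sides were optimised at B3LYP-D3(BJ)/def2-SVP in the gas phase; every other level discussed below is a single point on those geometries. Two questions are open. How high is the climb to a three-membered arrangement of this kind, and what does the charge-separated product cost against the neutral reactant? And by how much does each answer move when the level is exchanged while the geometries are kept?

A convention is needed for the energies: unless something else is named, an energy here is an electronic energy at B3LYP-D3(BJ)/def2-SVP in the gas phase, and a barrier is counted from the minimum at the reactant end of the path. For the hydrogen shift from C7 to N3 the calculation gives a barrier of 85.0 kcal/mol in electronic energy above the minimum at the reactant end of the path at B3LYP-D3(BJ)/def2-SVP in the gas phase. The product end of the path is reached with a reaction energy of 66.8 kcal/mol in electronic energy between the minima at the two ends of the path at B3LYP-D3(BJ)/def2-SVP in the gas phase.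

The nearest relative by name is the same functional and basis set with the dispersion term left out. For it the calculation gives a barrier of 85.3 kcal/mol in electronic energy above the minimum at the reactant end of the path at B3LYP/def2-SVP//B3LYP-D3(BJ)/def2-SVP in the gas phase, and going from B3LYP-D3(BJ)/def2-SVP to B3LYP/def2-SVP//B3LYP-D3(BJ)/def2-SVP, in electronic energy in the gas phase, moves the barrier, counted from the minimum at the reactant end of the path, by 0.3 kcal/mol, which counts as about the same. Its value for the product end is a reaction energy of 67.3 kcal/mol in electronic energy between the minima at the two ends of the path at B3LYP/def2-SVP//B3LYP-D3(BJ)/def2-SVP in the gas phase.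

Next come two other functionals, each with the triple-zeta basis set. With one of them the calculation gives a barrier of 83.6 kcal/mol in electronic energy above the minimum at the reactant end of the path at M06-2X/def2-TZVP//B3LYP-D3(BJ)/def2-SVP in the gas phase; going from B3LYP-D3(BJ)/def2-SVP to M06-2X/def2-TZVP//B3LYP-D3(BJ)/def2-SVP, in electronic energy in the gas phase, lowers the barrier, counted from the minimum at the reactant end of the path, by 1.4 kcal/mol. The accompanying result for the product is a reaction energy of 63.5 kcal/mol in electronic energy between the minima at the two ends of the path at M06-2X/def2-TZVP//B3LYP-D3(BJ)/def2-SVP in the gas phase.

With the other the calculation gives a barrier of 82.5 kcal/mol in electronic energy above the minimum at the reactant end of the path at ωB97M-V/def2-TZVP//B3LYP-D3(BJ)/def2-SVP in the gas phase and a reaction energy of 61.7 kcal/mol in electronic energy between the minima at the two ends of the path at ωB97M-V/def2-TZVP//B3LYP-D3(BJ)/def2-SVP in the gas phase. Against the level of the geometry, going from B3LYP-D3(BJ)/def2-SVP to ωB97M-V/def2-TZVP//B3LYP-D3(BJ)/def2-SVP, in electronic energy in the gas phase, lowers the barrier, counted from the minimum at the reactant end of the path, by 2.5 kcal/mol.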